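On seeing `c1cccc(c1)-c1c2OC[C@H]([C@@H]3CCC[N:8]3C)Oc2ccc1.CNC([CH2:1][Cl:6])=O>>CNC(=O)[CH2:1][N@+:8]1(C)CCC[C@H]1[C@H]1COc2c(cccc2-c2ccccc2)O1.[Cl-:6]`, the forecaster reasoned that a neutral amine nitrogen would attack C1 from the back and push out chloride. The change drawn is a displacement of halide from an alkyl halide by a tertiary amine.

As drawn, N8 is a ring nitrogen bearing a methyl group, and C1 is the methylene carbon between the amide carbonyl and Cl6. N8-C1 forms and C1-Cl6 breaks. The product side carries a positive charge on N8 beside a chloride ion.

How high should the barrier be? The forecaster reasoned that separating charge would be costly for two molecules with only each other for help. It expected the basic ring nitrogen and the carbon next to the amide carbonyl to lower that cost. It also expected the amide hydrogen on nitrogen to help the departing chloride. The forecaster thought the substituents around N8 would work against all this. It reasoned that joining two separate molecules into one ordered unit would add further free energy.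

How long should the changing bonds be at the saddle point? The forecaster reasoned that charge separation would need C1-Cl6 stretched well beyond its normal length. It expected the substituents at N8 to keep N8-C1 from getting very short. The forecaster judged that the good nucleophile and the activated carbon would keep both values intermediate.

Now the energy. A neural network potential named OrbMol v2 yielded energies and coordinates. Gas-phase free energy (low modes after Grimme, 1 atm and 298 K) is meant, counted from the separated molecules, save where noted. The reactants face a 36.1 kcal/mol barrier. The blind guess of 30.0 kcal/mol for the barrier lay 6.1 kcal/mol too low. The path began from a single initial conformer.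

Next come the bonds. GFN2-xTB provided both the charges and the Wiberg bond orders. What of the new bond? The computation finds an N8-C1 distance of 1.51 Å at the end of the path. The saddle point shows N8-C1 with a bond order of 0.36 in the transition state and N8-C1 at 2.03 Å at the transition state. The forecast of 2.08 Å for N8-C1 turned out 0.05 Å too long.

And the bond to chlorine? The optimised structures give C1-Cl6 measuring 1.79 Å in the path's first minimum. The saddle point has C1-Cl6 with a bond order of 0.51 at the saddle point and C1-Cl6 at 2.31 Å at the transition state. The forecast of 2.32 Å for C1-Cl6 came out 0.01 Å too long. The potential approximates ωB97M-V in def2-TZVPD.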